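The bonds that have to be made and broken are read from the labelled reaction `C[c:9]1[n:6][cH:10][cH:4][n:7][n:1]1.O=C(C(F)(F)F)[CH:11]=[CH2:8]>>C[C@:9]12[N:6]=[CH:10][C@H:4]([N:7]=[N:1]1)[C@H:11](C(=O)C(F)(F)F)[CH2:8]2`. As drawn, from left to right, this step is a Diels-Alder reaction of an azine with an alkene. The azine, `C[c:9]1[n:6][cH:10][cH:4][n:7][n:1]1`, is a triazine: a six-membered ring of three nitrogen atoms and three carbon atoms that carries a methyl group. The alkene, `[CH2:8]=[CH:11]C(=O)C(F)(F)F`, is a vinyl ketone with a trifluoromethyl group on its carbonyl carbon. The product, `C[C@:9]12[CH2:8][C@@H:11](C(=O)C(F)(F)F)[C@H:4]([CH:10]=[N:6]1)[N:7]=[N:1]2`, is a bicyclic compound in which three bridges of two atoms each join two bridgehead carbons. The new bonds are C9-C8 and C4-C11, each running from a ring carbon of the azine to a carbon of the alkene. No bond between labelled atoms is gone entirely on the product side. C9-N1, N7-C4, C9-N6 and C10-C4 drop to single bonds in the former azine ring. N1-N7 and N6-C10 rise to double bonds. The alkene bond C8-C11 drops to a single bond. C9 bears the methyl group and lies between N1 and N6; it carries no hydrogen on either side. C4 bears one hydrogen and lies between N7 and C10. C8 is the methylene end of the alkene, with two hydrogens. C11 bears one hydrogen and the carbonyl carbon of the ketone. In the product, C9 and C4 are the bridgeheads, and the bridges are N1-N7, N6-C10 and C8-C11. By reaction energy is meant the difference between the separate, relaxed molecules of the two sides; all energies are electronic energies in the gas phase; both levels are run on one set of geometries, from B3LYP-D3(BJ)/def2-SVP. This step's reaction energy reads -2.9 kcal/mol at B3LYP/def2-SVP and -12.4 kcal/mol at B3LYP-D3(BJ)/def2-SVP, a shift of -9.5 kcal/mol. Within the class, over 586 counted steps, the shift has a median of -10.4 kcal/mol, eight of ten from -12.3 kcal/mol to -8.6 kcal/mol; this step is among those counted and lies inside that span. With a further step of this class in hand, take 10.4 kcal/mol off the value at B3LYP/def2-SVP, and the result estimates that step's reaction energy at B3LYP-D3(BJ)/def2-SVP, with a margin of 1.9 kcal/mol, as far as that span reaches from the median; the margin is on the shift between the two levels alone, not on how accurate either level is. Applied to this step, the rule turns -2.9 kcal/mol into -13.3 kcal/mol (less 10.4 kcal/mol); at B3LYP-D3(BJ)/def2-SVP the calculation gives -12.4 kcal/mol; the difference, 0.9 kcal/mol, is inside the margin.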